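Notes to self. Start with who sits where in `C[N-:4][N+:2]#[C:9]C(F)(F)F.Fc1cccc([CH:3]=[O:7])c1>>C[N:4]1[N:2]=[C:9](C(F)(F)F)[O:7][C@H:3]1c1cccc(F)c1`. N4 carries a methyl group and is drawn as the anionic nitrogen, with the cationic N2 next to it. C9 bears the trifluoromethyl group. C3 is the aldehyde carbon, with one hydrogen and the fluorinated phenyl ring on it, and it is double-bonded to O7. Partner A is `C[N-:4][N+:2]#[C:9]C(F)(F)F`, which bears N2, N4 and C9, and partner B is `[O:7]=[CH:3]c1cccc(F)c1`, which bears C3 and O7.

As drawn, from left to right, this step is a 1,3-dipolar cycloaddition of a nitrile imine to a carbonyl group.

Two bonds form, C9-O7 and N4-C3, and the product `C[N:4]1[N:2]=[C:9](C(F)(F)F)[O:7][C@H:3]1c1cccc(F)c1` holds a five-membered ring. O7-C3 drops to a single bond. C9-N2, drawn triple, ends up drawn double. Open questions: how stretched are the new contacts at the saddle point, and does one of them get further? Where between the two ends does that point lie? Which partner gives electrons, and what does bending each one cost?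

Geometry goes in front: the optimised transition state has C9-O7 at 2.01 Å and N4-C3 at 2.23 Å at the transition state. For scale, the product has C9-O7 measuring 1.36 Å at the product end of the path and N4-C3 measuring 1.49 Å.

Now progress. Bond orders are Wiberg bond orders in the IAO basis and charges are IAO charges, at B3LYP-D3(BJ)/def2-SVP. The calculation finds a C9-O7 bond order of 0.28 at the transition state and an N4-C3 bond order of 0.26. On the old bonds, the same structure has a C9-N2 bond order of 1.94 and an O7-C3 bond order of 1.57. C9-O7 and N4-C3 are about equally far along at the transition state. Averaged over the pair, the two forming bonds have made 27% of their change in bond order on average at the transition state, and the transition state is early. Along the path the bonds change in one stage.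

Electron flow next: partner A has given up 0.08 e of charge at the transition state, and partner B has taken up 0.08 e of charge at the transition state.

On to energies. The setting, unless another is named: electronic energy, ωB97M-V/def2-TZVP//B3LYP-D3(BJ)/def2-SVP, the gas phase, with a barrier measured from the complex of the two partners. For the frontier orbitals, the gap from the HOMO of partner A to the LUMO of partner B at B3LYP-D3(BJ)/def2-SVP, 4.9 eV, is smaller than the gap from the HOMO of partner B to the LUMO of partner A at B3LYP-D3(BJ)/def2-SVP, 5.9 eV. How high is the step? The climb comes out as a barrier that comes to 13.5 kcal/mol in electronic energy above the complex of the two partners at ωB97M-V/def2-TZVP//B3LYP-D3(BJ)/def2-SVP in the gas phase. And the cost of bending? The electronic distortion energy of partner B at B3LYP-D3(BJ)/def2-SVP in the gas phase, 3.5 kcal/mol, is smaller than that of partner A, 17.4 kcal/mol. Split up from the separated molecules, the 17.4 kcal/mol of electronic energy to distort partner A, the 3.5 kcal/mol of electronic energy to distort partner B and the electronic interaction energy of -17.6 kcal/mol between them add up to the barrier of 3.3 kcal/mol in electronic energy above the separated molecules at B3LYP-D3(BJ)/def2-SVP in the gas phase. Where does the step end? The path closes with a reaction energy of -49.5 kcal/mol in electronic energy between the minima at the two ends of the path at ωB97M-V/def2-TZVP//B3LYP-D3(BJ)/def2-SVP in the gas phase.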